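The groups on and next to the reacting atoms can be read straight from the drawing of `N#CC[N:9]=[N+:4]=[N-:1].C[Si](C)(C)[C:2]#[CH:3]>>C[Si](C)(C)[c:2]1[n:1][n:4][n:9](CC#N)[cH:3]1`. As drawn, from left to right, this step is a 1,3-dipolar cycloaddition of an azide to an alkyne.

The azide `N#CC[N:9]=[N+:4]=[N-:1]` is an open chain of three nitrogens, N9, N4 and N1, and both links of that chain are drawn as double bonds. N9 carries the cyanomethyl group, a methylene carbon joined to a cyano group. N4, in the middle of the chain, bears the formal positive charge. N1, at the far end, bears the formal negative charge and carries no substituent. The alkyne `[CH:3]#[C:2][Si](C)(C)C` holds its carbon-carbon triple bond, C3-C2, at the end of the molecule. C2 carries the trimethylsilyl group, a silicon atom with three methyl groups, and that silicon is bonded directly to the reacting carbon. C3 carries one hydrogen. Both reactants are open chains, with no ring in either. The cyano group and the three methyl groups lie outside the bonds that change.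

Two bonds form, each between an end of the azide chain and a carbon of the alkyne. N9-C3 joins the nitrogen bearing the cyanomethyl group to the carbon bearing hydrogen. N1-C2 joins the unsubstituted nitrogen to the carbon bearing silicon. No bond breaks in the drawing. The drawn double bonds N9-N4 and N4-N1 and the drawn triple bond C3-C2 all become bonds of the new ring. What is new in the product `C[Si](C)(C)[c:2]1[cH:3][n:9](CC#N)[n:4][n:1]1` is a five-membered ring of two carbons and three nitrogens, with the formal charges gone; C2 still bears the trimethylsilyl group, C3 its hydrogen and N9 the cyanomethyl group.

B3LYP-D3(BJ)/def2-SVP for energies, geometries and harmonic frequencies alike, ideal gases at 298.15 K and 1 atm each; in this class two molecules meet at the saddle point, and barriers count from the separated molecules. The Gibbs free energy of activation is the electronic barrier plus the changes in zero-point energy and thermal enthalpy, plus the entropy term, which is minus the temperature times the change in entropy. In electronic energy 10.6 kcal/mol, in free energy 22.4 kcal/mol: this reaction's correction comes to +11.8 kcal/mol. The entropy term alone comes to +11.4 kcal/mol: at the saddle point two molecules move as one unit, and free motion has turned into vibration. In the 132 reactions counted for this class the median correction is +12.4 kcal/mol, four in five from +11.5 kcal/mol to +14.1 kcal/mol; here it lies inside that range. What to try on a further reaction of the class: add 12.4 kcal/mol, allow a margin of 1.7 kcal/mol; at least four cases in five stayed inside that. Here: 10.6 kcal/mol plus 12.4 kcal/mol makes 23.0 kcal/mol, against 22.4 kcal/mol computed: 0.6 kcal/mol apart, inside the margin.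

How often such an estimate holds was counted on some computed cases of the class; for further cases it may hold less often.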